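Start with what the drawing shows. One partner is `[CH:2]#[N+:7][O-:5]`, three heavy atoms in a row: the carbon C2, which carries one hydrogen, the positively charged nitrogen N7 in the middle, and the negatively charged oxygen O5 at the other end. The second partner is `[CH2:1]=[CH:4]C(=O)c1ccco1`, an alkene whose unsubstituted methylene end is C1. Its other alkene carbon, C4, bears a ketone carbonyl group, and that carbonyl carries a furan ring attached through the carbon next to the ring oxygen. The product is `O=C(c1ccco1)[C@@H]1CC=NO1`, a five-membered ring holding nitrogen and oxygen side by side.

Reading the labels through `[CH:2]#[N+:7][O-:5].O=C(c1ccco1)[CH:4]=[CH2:1]>>O=C(c1ccco1)[C@H:4]1[O:5][N:7]=[CH:2][CH2:1]1` shows which end joins which. C2-C1 forms, and O5-C4 forms. The oxygen therefore ends up on the carbon that bears the furyl ketone, and C4 becomes a stereocentre. The triple bond C2-N7 drops to a double bond. C1-C4 drops to a single bond. At the transition state the reacting atoms make a ring of five, and the enone is s-cis.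

The drawing leaves several things open. How high is the climb? Where along the path does the top lie? Do the two new bonds close side by side, or one after the other?

Two conventions are needed to follow the path: energies are given in electronic energy at B3LYP-D3(BJ)/def2-SVP in the gas phase, unless something else is named, and a barrier is counted from the complex of the two partners; charges are IAO charges and bond orders are Wiberg bond orders in the IAO basis.

The place to look on the way up is the pair of gaps between the two molecules, one at the methylene end of the alkene and one at the carbon bearing the ketone. In the calculation, at 25% of the stretch of the path in which the bonds change the electronic energy at B3LYP-D3(BJ)/def2-SVP in the gas phase is 11.0 kcal/mol above the complex of the two partners, with C2-C1 at 2.21 Å (bond order 0.27), O5-C4 at 2.51 Å (0.14).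

That is close to the summit, so the next question is where the summit itself stands. On the computed path, the transition state comes at 28% of the stretch of the path in which the bonds change. Its height comes out as an 11.2 kcal/mol barrier in electronic energy above the complex of the two partners at B3LYP-D3(BJ)/def2-SVP in the gas phase. A single-point energy on the same geometries gives a 14.6 kcal/mol barrier in electronic energy above the complex of the two partners at ωB97M-V/def2-TZVP//B3LYP-D3(BJ)/def2-SVP in the gas phase.

Beyond the top, the same two contacts are the thing to watch, along with the energy relative to the starting complex. Further on, at 50% of the stretch of the path in which the bonds change the electronic energy at B3LYP-D3(BJ)/def2-SVP in the gas phase is 3.4 kcal/mol above the complex of the two partners, with C2-C1 at 1.82 Å (bond order 0.70), O5-C4 at 2.32 Å (0.36).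

What remains is the sequence of the two ring-closing bonds, and whether there is any pause between them. According to the computed bond orders, along the path the bonds change in one stage. Within that, along the path O5-C4 lags behind C2-C1.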